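`[CH:2]#[N+:6][CH2-:5].N#CC[N:1]=[CH2:3]>>N#CC[N:1]1[CH2:5][N:6]=[CH:2][CH2:3]1`

`Fc1ccc([C:2]#[N+:6][CH2-:5])cc1.N#CC[N:1]=[CH2:3]>>N#CC[N:1]1[CH2:5][N:6]=[C:2](c2ccc(F)cc2)[CH2:3]1`

The pair shown is made of two reactions of a single class: from left to right as drawn, a 1,3-dipolar cycloaddition of a nitrile ylide to an imine each time.

Both reactions share one partner on the left-hand side: the imine whose nitrogen N1 carries a cyanomethyl group and is double-bonded to the methylene carbon C3. The second molecule on the left-hand side is a nitrile ylide, a chain of three atoms: C2 is triple-bonded to N6, and N6 is single-bonded to the methylene carbon C5, with a formal positive charge on N6 and a formal negative charge on C5. The right-hand side of each reaction is one neutral molecule, a five-membered ring running through N1, C5, N6, C2 and C3 and closing back on N1. Two bonds form, the same in both members: C2-C3 and C5-N1. The double bond C3-N1 drops to a single bond. The carbon-nitrogen triple bond of the ylide stands in the ring as a carbon-nitrogen double bond, and the two formal charges are gone. The two members differ in one group, the substituent on C2: a hydrogen atom in the hydrogen member, and in the 4-fluorophenyl member a 4-fluorophenyl group, attached through the benzene ring carbon opposite the fluorine. On each side this group stands directly on C2, an atom whose bonds change: on the left-hand side at the end of the triple bond, on the right-hand side on the ring carbon that is double-bonded to N6 and bonded to C3. The fluorine lies further off, across the benzene ring from C2.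

What is compared throughout is the reaction energy at B3LYP-D3(BJ)/def2-SVP in the gas phase; both reaction energies are defined alike: the difference between the separate, relaxed molecules of the two sides, with the left-hand side subtracted; lower means further towards the negative; at 1.0 kcal/mol or less apart, two reaction energies are too close to call; the structures of reactants and products were optimised once, at B3LYP-D3(BJ)/def2-SVP, and their harmonic frequencies come from that level too; each free energy is that of ideal gases at 1 atm and 298.15 K; both reactions join two molecules into one; the entropy lost with the free motion of two molecules enters only the free energy, with a plus sign. In electronic energy the hydrogen member shows a reaction energy of -64.2 kcal/mol, the 4-fluorophenyl member one of -66.2 kcal/mol, so that the 4-fluorophenyl member lies 2.0 kcal/mol lower. In free energy the reaction energy of the hydrogen member is -45.5 kcal/mol and that of the 4-fluorophenyl member -47.0 kcal/mol: a difference of 1.5 kcal/mol, and the 4-fluorophenyl member lies lower. On paper, the 4-fluorophenyl member's reaction forwards and the hydrogen member's backwards add up to an exchange, whose energy is the 4-fluorophenyl member's reaction energy less the hydrogen member's. Between electronic energy and free energy the shifts in reaction energy are +18.7 kcal/mol for the hydrogen member, +19.2 kcal/mol for the 4-fluorophenyl member; that takes the difference from -2.0 kcal/mol to -1.5 kcal/mol: a change of 0.5 kcal/mol. In this class, where 41 pairs of 41 reactions are counted, a reaction energy shifts by 19.2 kcal/mol in the median, a difference by 0.3 kcal/mol (sizes only); eight in ten differences change by 0.5 kcal/mol at most; of 35 pairs with a lower member in electronic energy, that member is still the lower in free energy in 32, the other one in none, and the call is too close in 3; this pair is part of that count. For a pair of the class that was not counted, estimate the difference in free energy by the one in electronic energy; eight times out of ten the two lie within 0.5 kcal/mol; the lower member stays the lower in 32 of 35 pairs that can be ranked; for a single reaction energy the median shift is 19.2 kcal/mol, two times the difference's 0.3 kcal/mol or more; whether the harmonic treatment is right in itself, these counts do not say. In this pair the difference changes by 0.5 kcal/mol, within the rule's 0.5 kcal/mol; the 4-fluorophenyl member stays the lower member, in electronic energy and in free energy.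

How often such an estimate holds was counted on some computed cases of the class; for further cases it may hold less often.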